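`[Cl:6][C:4][Cl:5].CC(C)(OC(F)(F)F)[C:8]#[CH:7]>>CC(C)(OC(F)(F)F)[C:8]1=[CH:7][C:4]1([Cl:6])[Cl:5]`

`[Cl:6][C:4][Cl:5].COC(=O)OC(C)(C)[C:8]#[CH:7]>>COC(=O)OC(C)(C)[C:8]1=[CH:7][C:4]1([Cl:6])[Cl:5]`

As drawn, from left to right, either reaction is an addition of a singlet carbene to an alkyne (a cyclopropene forms).

A single group separates the two structures: a trifluoromethoxy group in the trifluoromethoxy member, a methoxycarbonyloxy group in the methoxycarbonyloxy member. Everything else in the drawings is shared. The carbene partner is the same in both reactions: C4, a divalent carbon bearing the two chlorine atoms Cl5 and Cl6. The other partner in each member is a terminal alkyne, with C7 as the end that carries hydrogen and C8 as the internal alkyne carbon. C8 is bonded to a quaternary carbon that bears two methyl groups and the oxygen of the changed group. That group stands on the carbon next to C8, and none of its atoms is among those that gain a bond. In both reactions two bonds form, C4-C7 and C4-C8, and no bond breaks as drawn. The C7-C8 link, drawn triple in the alkyne, is drawn double in the product. Each product is a cyclopropene with a three-membered ring. In it, C4 keeps Cl5 and Cl6, C7 keeps its hydrogen, and C8 keeps the substituted carbon with the changed group.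

A barrier means, for both members, the height above the separated molecules; both levels use one set of geometries, optimised at B3LYP-D3(BJ)/def2-SVP; the kind of energy and the medium stay the same throughout: electronic energy, in the gas phase; two barriers that lie 1.0 kcal/mol or less apart count as too close to call.

The trifluoromethoxy member's barrier stands at 3.3 kcal/mol and the methoxycarbonyloxy member's at 2.1 kcal/mol at M06-2X/def2-TZVP: the methoxycarbonyloxy member has the lower barrier, by 1.2 kcal/mol.

For the trifluoromethoxy member the barrier at ωB97M-V/def2-TZVP is 4.0 kcal/mol, for the methoxycarbonyloxy member it is 3.0 kcal/mol; the gap, 1.0 kcal/mol, is too close to call.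

Going from M06-2X/def2-TZVP to ωB97M-V/def2-TZVP, the barrier of the trifluoromethoxy member moves by +0.7 kcal/mol, that of the methoxycarbonyloxy member by +0.9 kcal/mol; taken as the methoxycarbonyloxy member's barrier less the trifluoromethoxy member's, the gap is -1.2 kcal/mol at M06-2X/def2-TZVP and -1.0 kcal/mol at ωB97M-V/def2-TZVP, a move of 0.2 kcal/mol.

Over 135 counted pairs, made of 88 reactions of this class, a gap moves by 0.1 kcal/mol in the median where a barrier moves by 1.8 kcal/mol (sizes alone), and by 0.2 kcal/mol or less in eight pairs of ten; 33 of the pairs have a gap that is called at M06-2X/def2-TZVP: at ωB97M-V/def2-TZVP the order is kept in 27 of these, turned round in none and too close to call in 6; this pair is one of those counted.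

If a further pair of this class is in question, carry the gap over from M06-2X/def2-TZVP to ωB97M-V/def2-TZVP unchanged and allow 0.2 kcal/mol, which covers eight cases of ten; a single barrier is another matter: its median move, 1.8 kcal/mol, is at least twice the gap's, 0.1 kcal/mol; what is counted is what the change of level does to a pair's gap, not the error of either level.

Worked on this pair: a move of 0.2 kcal/mol, within the allowance of 0.2 kcal/mol; and the order that is called at M06-2X/def2-TZVP cannot be called at ωB97M-V/def2-TZVP.

How often such an estimate holds was counted on some computed cases of the class; for further cases it may hold less often.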